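Start with the bonds, everyone: in `FC(F)[C:2](CCC/[CH:4]=[CH:9]/[CH:5]=[CH2:6])=[CH2:8]>>FC(F)[C@@:2]12CCC[C@H:4]1[CH:9]=[CH:5][CH2:6][CH2:8]2` two new bonds have to be made, C6-C8 and C4-C2. What happens to the rest? C9-C4 drops to a single bond, C6-C5 drops to a single bond, C8-C2 drops to a single bond, and C5-C9 rises to a double bond. Can you see the rings? In the product, C2, C4, C9, C5, C6 and C8 make a six-membered ring, and a five-membered ring runs from C2 to C4 through three methylene groups. The difluoromethyl group stays on C2. The step drawn here, read from left to right, is an intramolecular Diels-Alder reaction.

The saddle point and the minima on both sides were optimised at B3LYP-D3(BJ)/def2-SVP, and in that optimised saddle point the ring fusion is trans. Every other level you meet here is a single point on those geometries. So what is open? How high is the barrier at the level of the geometry, what do the other levels give, and by how much does each differ?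

The level is B3LYP-D3(BJ)/def2-SVP in the gas phase, the energies are given in electronic energy and a barrier is counted from the reactant at its lowest located minimum, unless something else is named. On that footing the saddle point stands at a 23.4 kcal/mol barrier at B3LYP-D3(BJ)/def2-SVP in the gas phase, in electronic energy, above the reactant at its lowest located minimum. Now change the basis set alone: what comes out? You get a 23.7 kcal/mol barrier at B3LYP-D3(BJ)/6-31G(d)//B3LYP-D3(BJ)/def2-SVP in the gas phase, in electronic energy, above the reactant at its lowest located minimum. Take a second functional on the original basis set, and on those geometries you find a 21.1 kcal/mol barrier at PBE0-D3(BJ)/def2-SVP//B3LYP-D3(BJ)/def2-SVP in the gas phase, in electronic energy, above the reactant at its lowest located minimum. A third functional on that basis set brings a 26.9 kcal/mol barrier at ωB97X-D/def2-SVP//B3LYP-D3(BJ)/def2-SVP in the gas phase, in electronic energy, above the reactant at its lowest located minimum. The same third functional on another basis set brings a 28.9 kcal/mol barrier at ωB97X-D/6-311+G(d,p)//B3LYP-D3(BJ)/def2-SVP in the gas phase, in electronic energy, above the reactant at its lowest located minimum.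

Now the product: what does each level say of the whole step? The geometry's own level has a -30.7 kcal/mol reaction energy at B3LYP-D3(BJ)/def2-SVP in the gas phase, in electronic energy, between the reactant and the product, each at its lowest located minimum. The changed basis set has a -30.5 kcal/mol reaction energy at B3LYP-D3(BJ)/6-31G(d)//B3LYP-D3(BJ)/def2-SVP in the gas phase, in electronic energy, between the reactant and the product, each at its lowest located minimum. For the second functional you read a -41.3 kcal/mol reaction energy at PBE0-D3(BJ)/def2-SVP//B3LYP-D3(BJ)/def2-SVP in the gas phase, in electronic energy, between the reactant and the product, each at its lowest located minimum. The third functional brings a -38.7 kcal/mol reaction energy at ωB97X-D/def2-SVP//B3LYP-D3(BJ)/def2-SVP in the gas phase, in electronic energy, between the reactant and the product, each at its lowest located minimum, and on its other basis set a -33.2 kcal/mol reaction energy at ωB97X-D/6-311+G(d,p)//B3LYP-D3(BJ)/def2-SVP in the gas phase, in electronic energy, between the reactant and the product, each at its lowest located minimum.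

Back to the barrier, and how does each level stand against the geometry's own? Take them in the same order. For the change of basis set, going from B3LYP-D3(BJ)/def2-SVP to B3LYP-D3(BJ)/6-31G(d)//B3LYP-D3(BJ)/def2-SVP, in electronic energy in the gas phase, moves the barrier, counted from the reactant at its lowest located minimum, by 0.3 kcal/mol: the two values count as about the same. For the second functional, going from B3LYP-D3(BJ)/def2-SVP to PBE0-D3(BJ)/def2-SVP//B3LYP-D3(BJ)/def2-SVP, in electronic energy in the gas phase, lowers the barrier, counted from the reactant at its lowest located minimum, by 2.3 kcal/mol. For the third functional on the original basis set, going from B3LYP-D3(BJ)/def2-SVP to ωB97X-D/def2-SVP//B3LYP-D3(BJ)/def2-SVP, in electronic energy in the gas phase, raises the barrier, counted from the reactant at its lowest located minimum, by 3.5 kcal/mol. And for the third functional on its other basis set, going from B3LYP-D3(BJ)/def2-SVP to ωB97X-D/6-311+G(d,p)//B3LYP-D3(BJ)/def2-SVP, in electronic energy in the gas phase, raises the barrier, counted from the reactant at its lowest located minimum, by 5.5 kcal/mol.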